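Reacting atoms of `[CH2:7]=[CH:8][CH:2]=[CH2:4].CC[C:9](C)=[S:1]>>CC[C@:9]1(C)[CH2:7][CH:8]=[CH:2][CH2:4][S:1]1`: C9 carries a methyl and an ethyl group beside its double bond to S1, C7 and C4 are the bare methylene ends of the diene `[CH2:7]=[CH:8][CH:2]=[CH2:4]`, and its inner carbons C8 and C2 carry one hydrogen each. The step drawn here, read from left to right, is a hetero-Diels-Alder reaction of a diene with a thiocarbonyl compound. The thiocarbonyl compound `CC[C:9](C)=[S:1]` brings C9 and S1 to the diene ends. Two bonds form: C7-C9 and C4-S1. C9-S1 drops to a single bond. C7-C8 drops to a single bond, and so does C2-C4, while C8-C2 rises to a double bond. At the saddle point the reacting atoms form a ring of six atoms, and the shape is endo, with ethyl as the reference group. New in `CC[C@:9]1(C)[CH2:7][CH:8]=[CH:2][CH2:4][S:1]1` is a six-membered ring containing S1; C9 now bears methyl, ethyl, C7 and S1, with its configuration as drawn. Both barriers start from the separated molecules; B3LYP-D3(BJ)/def2-SVP, gas phase, is the level of geometries, harmonic frequencies and energies alike; in this class two molecules meet at the saddle point. The energy that vibrations keep at absolute zero, the zero-point energy, differs between starting point and saddle point: that difference is added to the electronic barrier. On this step a correction of +1.8 kcal/mol links the electronic barrier, 7.7 kcal/mol, to the barrier with zero-point energy, 9.5 kcal/mol. The corrections of 148 counted steps of the class have a median of +1.4 kcal/mol; four fifths lie from +0.9 kcal/mol to +1.8 kcal/mol; the step told here lies at the upper end of that range. To estimate a further step of this class, add 1.4 kcal/mol to its electronic barrier and expect to be within 0.5 kcal/mol, as for at least four in five counted steps. For this step the sum is 9.1 kcal/mol, the computed barrier 9.5 kcal/mol: a gap of 0.4 kcal/mol, inside the margin.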